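What sits on or beside the reacting atoms? The reaction as drawn is `CO[c:5]1[cH:9][cH:8]o[cH:7]1.CCOC(=O)C[CH:3]=[O:2]>>CCOC(=O)C[C@H:3]1[C@H:8]2O[C@H:7]([C:5](OC)=[CH:9]2)[O:2]1`. The first molecule is a furan, a five-membered ring with one oxygen. C7 and C8 both stand beside that ring oxygen. The methoxy group sits on C5, which is bonded to C7, while C8 is bonded to C9 and carries a hydrogen. In the second molecule the aldehyde carbon C3 bears a methylene that leads on to the ester group.

Which bonds must change? Two bonds form, C8-C3 and C7-O2. C3-O2 drops to a single bond, and C9-C5 rises to a double bond. At the transition state the reacting atoms form a ring of six atoms, in the exo arrangement.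

The step drawn here, read from left to right, is a hetero-Diels-Alder reaction of a diene with a heterodienophile.

What could be said before any calculation? The forecaster reasoned that the methoxy group would help the ring engage the aldehyde carbonyl. The forecaster expected a cost for giving up the ring's stabilization and for building a bicyclic frame. It reasoned that a carbonyl partner would gain less than an alkene, and it expected the new carbon-oxygen bond to recover some energy. The forecaster expected an activated but still reluctant pairing, and it expected a mildly exothermic electronic reaction energy.

What are the terms of the count? Unless something else is named, an energy here is an electronic energy at ωB97M-V/def2-TZVP on geometries from B3LYP-D3(BJ)/def2-SVP in the gas phase and a barrier is counted from the separated molecules. How high is the saddle point, then? The calculation gives a 23.1 kcal/mol barrier at ωB97M-V/def2-TZVP//B3LYP-D3(BJ)/def2-SVP in the gas phase, in electronic energy, above the separated molecules. The blind forecast of 25.0 kcal/mol for the barrier in electronic energy above the separated molecules at ωB97M-V/def2-TZVP//B3LYP-D3(BJ)/def2-SVP in the gas phase came out 1.9 kcal/mol too high, which counts as a hit.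

Can a bare electronic energy be trusted as the whole answer? Vibrations come next, and the climb reads as a 25.0 kcal/mol barrier at ωB97M-V/def2-TZVP//B3LYP-D3(BJ)/def2-SVP in the gas phase, in electronic energy with zero-point energy, above the separated molecules.

The enthalpy of activation is the enthalpy of the transition state minus that of the starting molecules, so it adds thermal energy and a pressure-volume term to the electronic and zero-point energy.

That quantity appears as a 24.2 kcal/mol barrier at ωB97M-V/def2-TZVP//B3LYP-D3(BJ)/def2-SVP in the gas phase, in enthalpy, above the separated molecules. What happens with free energy? The answer is a 38.4 kcal/mol barrier at ωB97M-V/def2-TZVP//B3LYP-D3(BJ)/def2-SVP in the gas phase, in free energy (harmonic, 1 atm), above the separated molecules. The treatment of the low modes is a choice too, and it yields a 39.4 kcal/mol barrier at ωB97M-V/def2-TZVP//B3LYP-D3(BJ)/def2-SVP in the gas phase, in free energy (low modes after Grimme, 1 atm), above the separated molecules. The standard state is one further choice, which brings a 37.5 kcal/mol barrier at ωB97M-V/def2-TZVP//B3LYP-D3(BJ)/def2-SVP in the gas phase, in free energy (low modes after Grimme, 1 M), above the separated molecules.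

Must the count start from the separated molecules? The two partners also form a complex, and that zero yields a 30.3 kcal/mol barrier at ωB97M-V/def2-TZVP//B3LYP-D3(BJ)/def2-SVP in the gas phase, in electronic energy, above the complex of the two partners. The same complex serves for a 32.7 kcal/mol barrier at ωB97M-V/def2-TZVP//B3LYP-D3(BJ)/def2-SVP in the gas phase, in free energy (low modes after Grimme, 1 M), above the complex of the two partners.

How far apart do the two zeros lie? Counted from the complex of the two partners the barrier in electronic energy at B3LYP-D3(BJ)/def2-SVP in the gas phase is 9.8 kcal/mol higher than counted from the separated molecules. One caution: in a basis of this size each partner borrows the other's basis functions once the two are close, which lowers the complex and the transition state by a few kcal/mol against the separated molecules (basis-set superposition).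

Where does the step lead? The two sides show a -6.0 kcal/mol reaction energy at ωB97M-V/def2-TZVP//B3LYP-D3(BJ)/def2-SVP in the gas phase, in electronic energy, between the separate, relaxed molecules of the two sides. The blind forecast of -8.0 kcal/mol for the reaction energy in electronic energy between the separate, relaxed molecules of the two sides at ωB97M-V/def2-TZVP//B3LYP-D3(BJ)/def2-SVP in the gas phase came out 2.0 kcal/mol too low, which counts as a hit. The path has a 5.4 kcal/mol reaction energy at ωB97M-V/def2-TZVP//B3LYP-D3(BJ)/def2-SVP in the gas phase, in electronic energy, between the minima at the two ends of the path. Its ends also show an 11.9 kcal/mol reaction energy at B3LYP-D3(BJ)/def2-SVP in the gas phase, in electronic energy, between the minima at the two ends of the path.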